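Start with the ring of atoms in which the bonds change, and read it off the step as drawn: `C[N-:4][N+:8]#[C:6]c1ccccc1.CO[C:5]#[CH:1]>>CO[c:5]1[n:4](C)[n:8][c:6](-c2ccccc2)[cH:1]1`. At the saddle point the reacting atoms form a ring of five atoms: N4, N8, C6, C1 and C5. As drawn, from left to right, this step is a 1,3-dipolar cycloaddition of a nitrile imine to an alkyne.

On the left, `C[N-:4][N+:8]#[C:6]c1ccccc1` carries a methyl group on N4 and a phenyl group on C6, with N8 between them. In `[CH:1]#[C:5]OC` a methoxy group stands on C5, and C1 is the end that bears the hydrogen. Two bonds form: C6-C1 and N4-C5. The drawn product `CO[c:5]1[cH:1][c:6](-c2ccccc2)[n:8][n:4]1C` has its methoxy group on C5, beside the methylated N4.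

A synthetic chemist wants one number for this step, yet a barrier is always a barrier at some level. The saddle point and the minima on both sides were optimised at B3LYP-D3(BJ)/def2-SVP. Every other level here is a single point on those same structures. How far does each of those levels shift the barrier? How high is the barrier at each one? And what does each give for the whole reaction?

For the energies, the setting, unless another is named: electronic energy, B3LYP-D3(BJ)/def2-SVP, the gas phase, with a barrier measured from the complex of the two partners.

The basis set comes up for change at the start, on the same functional. Going from B3LYP-D3(BJ)/def2-SVP to B3LYP-D3(BJ)/def2-TZVP//B3LYP-D3(BJ)/def2-SVP, in electronic energy in the gas phase, moves the barrier, counted from the complex of the two partners, by 0.9 kcal/mol: the two values count as about the same. The two remaining levels each bring a different functional and a different basis set. Going from B3LYP-D3(BJ)/def2-SVP to M06-2X/6-31G(d)//B3LYP-D3(BJ)/def2-SVP, in electronic energy in the gas phase, raises the barrier, counted from the complex of the two partners, by 1.4 kcal/mol. Going from B3LYP-D3(BJ)/def2-SVP to ωB97X-D/def2-TZVP//B3LYP-D3(BJ)/def2-SVP, in electronic energy in the gas phase, raises the barrier, counted from the complex of the two partners, by 3.7 kcal/mol.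

Now the barriers themselves, in the same order. Level after level on the same structures (the saddle point and the minima on both sides, from B3LYP-D3(BJ)/def2-SVP), the barrier in electronic energy above the complex of the two partners in the gas phase reads 11.3 kcal/mol at B3LYP-D3(BJ)/def2-SVP, 12.2 kcal/mol at B3LYP-D3(BJ)/def2-TZVP, 12.7 kcal/mol at M06-2X/6-31G(d) and 15.0 kcal/mol at ωB97X-D/def2-TZVP.

The remaining question is the whole reaction, from the minimum at one end of the path to the minimum at the other. The calculation gives a -112.7 kcal/mol reaction energy in electronic energy between the minima at the two ends of the path at B3LYP-D3(BJ)/def2-SVP in the gas phase. The same two structures carry a -105.8 kcal/mol reaction energy in electronic energy between the minima at the two ends of the path at B3LYP-D3(BJ)/def2-TZVP//B3LYP-D3(BJ)/def2-SVP in the gas phase. Next comes a -119.7 kcal/mol reaction energy in electronic energy between the minima at the two ends of the path at M06-2X/6-31G(d)//B3LYP-D3(BJ)/def2-SVP in the gas phase. The final entry is a -115.6 kcal/mol reaction energy in electronic energy between the minima at the two ends of the path at ωB97X-D/def2-TZVP//B3LYP-D3(BJ)/def2-SVP in the gas phase.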